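Which bonds form and which break? `c1n[cH:9][cH:2][cH:14][cH:6]1>>C1=[N+]=[CH:9][CH2:2][C-:14]=[CH:6]1` is the first reaction, and two bonds to one hydrogen are all that is made or broken in it. C14-H14 breaks and C2-H14 forms. The starting material, `c1n[cH:9][cH:2][cH:14][cH:6]1`, is pyridine: a six-membered ring of five carbons and one nitrogen, with one hydrogen on each carbon, five bonds to hydrogen by my count. Going round from the nitrogen I meet C9, then C2, then C14 across the ring from the nitrogen, then C6, and then an unlabelled carbon that joins back to the nitrogen. H14 begins on C14 and ends on C2, the carbon next door. In the product, `C1=[N+]=[CH:9][CH2:2][C-:14]=[CH:6]1`, C2 holds two hydrogens and is drawn with single bonds to both of its ring neighbours, C9 and C14. C14 is left bare of hydrogen and is drawn with a formal negative charge and a double bond to C6. The nitrogen is drawn with a formal positive charge and a double bond on either side, one of them to C9. The ring is still six-membered and every atom of the starting material is still in the molecule. Three of the five named atoms form a ring at the transition state, and a bond that changes lies outside it.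

`C[c:4]1[cH:13]c([NH2:10])[cH:12][nH:1]1>>C[C:4]([CH:13]=C1[CH-:12][NH2+:10]1)=[NH:1]` is the second reaction, and here every hydrogen keeps its place while carbon and nitrogen do the work. N10-C12 forms and C12-N1 breaks. The starting material, `C[c:4]1[cH:13]c([NH2:10])[cH:12][nH:1]1`, is a pyrrole: a five-membered ring with one nitrogen, N1, which bears a hydrogen. C4, next to N1, carries a methyl group. Then comes C13 with one hydrogen, then an unlabelled carbon that carries the amino group with its nitrogen N10, then C12 with one hydrogen, and C12 joins back to N1. Three hydrogens on the methyl group, two on N10, one on N1 and one each on C13 and C12 give eight bonds to hydrogen. In the product, `C[C:4]([CH:13]=C1[CH-:12][NH2+:10]1)=[NH:1]`, C12 has let go of N1 and taken hold of N10. The five-membered ring is open, and a three-membered ring has closed out of C12, N10 and the unlabelled carbon between them. N10 keeps both hydrogens, now has two bonds to carbon, and is drawn with a formal positive charge. C12 keeps its hydrogen and is drawn with a formal negative charge. N1 ends up an imine nitrogen, still with its hydrogen, drawn with a double bond to C4. C4 keeps the methyl group and is drawn with a single bond to C13, and C13 has a double bond to the unlabelled carbon of the three-membered ring.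

Read off the drawings, the two have things in common. Each starts from a ring with one nitrogen in it, each breaks one bond and forms one, and each ends in a structure drawn with a negative carbon and a positive nitrogen where the starting material had no formal charge at all. They also part ways in plenty. Pyridine bears nothing but hydrogen, while the pyrrole bears a methyl group and an amino group. One ring has six members and survives; the other has five members and opens, with a three-membered ring made in its place. What moves is a hydrogen in one case and the attachment of a ring carbon in the other. Put side by side, in the first reaction a hydrogen is among the atoms whose bonds form or break, in the second reaction none is; both start from one molecule and end as one.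

All barriers here stand at ωB97M-V/def2-TZVP on geometries from B3LYP-D3(BJ)/def2-SVP in the gas phase; each barrier is counted from the minimum at the reactant end of the path. Temperature 298.15 K; zero-point and thermal terms from a frequency calculation at B3LYP-D3(BJ)/def2-SVP. The first reaction's barrier in kcal/mol: electronic energy 94.8; with zero-point energy 90.4; enthalpy 90.7; free energy (harmonic, 1 atm) 89.5; free energy (low modes after Grimme, 1 M) 89.6. For the second reaction, in kcal/mol: 94.4 in electronic energy, 91.2 with zero-point energy, 91.3 as an enthalpy, 91.0 as a free energy (harmonic, 1 atm), 90.9 as a free energy (low modes after Grimme, 1 M). Moving the standard state from 1 atm to 1 M leaves both free-energy barriers as they are: in each reaction one species goes in and one saddle point comes out. Apart from the standard state, the last step moves the first reaction's barrier by about 0.0 and the second's by about -0.1 kcal/mol: the low modes' treatment after Grimme.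

For the hydrogen shift in pyridine and the ring opening of the pyrrole, in electronic energy the two barriers lie within 1.0 kcal/mol of each other; in free energy (low modes after Grimme, 1 M) the second reaction's is the higher by 1.3 kcal/mol. With a hydrogen changing carbons in one and a carbon changing nitrogens in the other, zero-point energy shifts the first reaction's barrier by -4.4 and the second reaction's by -3.2 kcal/mol; 1.2 kcal/mol lies between the two steps, and the lower one is the first reaction's. The bond C14-H14 is the one that breaks in pyridine: above 2,500 cm-1 the first reaction has five modes in the reactant and four at the saddle point, the second eight and eight; in both the first count equals the number of bonds to hydrogen atoms. Splitting the hydrogen stretches from everything else in each molecule, the modes above 2,500 cm-1 move the first reaction's barrier by -4.8 and the second's by -0.4 kcal/mol: the first reaction's part is the lower by 4.4 kcal/mol; all other modes together move the first's by +0.4 and the second's by -2.8 kcal/mol. One hydrogen travels on one side and none on the other: the zero-point step is the lower where a hydrogen is among the atoms whose bonds form or break, as in 79 of 100 pairs of this kind. The modes above 2,500 cm-1 are the stretches of the bonds to hydrogen; in the first reaction the hydrogen whose bond breaks has no such stretch at the saddle point, and that stretch's zero-point energy comes off the barrier. Pyridine's hydrogen shift has company: among the 830 reactions from one molecule, where a hydrogen goes from carbon to carbon, the zero-point step has a median of -3.7 and its first and last tenth at -5.2 and -2.7 kcal/mol: the first reaction's, -4.4 kcal/mol, lies between these two tenths. The pyrrole's change of partner at its ring carbon belongs to a different family: -3.2 kcal/mol is the second reaction's zero-point step; the 5,257 reactions from one molecule with no hydrogen among the atoms whose bonds form or break have a median of -1.9, with the first tenth at -3.3 and the last at -0.8 kcal/mol: it lies between the two tenths.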